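Which groups sit at the reacting atoms of `c1cc(C2CCC2)c[n:7]c1.C[C:9](=[O:6])[O:8][OH:4]>>c1cc(C2CCC2)c[n+:7]([O-:4])c1.C[C:9]([OH:6])=[O:8]`?

The step drawn here, read from left to right, is an oxidation of a pyridine at nitrogen to its N-oxide by a peracid.

The first molecule on the left, `c1c[n:7]cc(C2CCC2)c1`, is a six-membered ring of five carbons and the nitrogen N7. N7 carries no hydrogen and no substituent, and each of its two ring neighbours is a carbon bearing one hydrogen. The cyclobutyl group, a four-membered carbon ring, stands on the ring carbon beyond one of those neighbours. The second molecule, `C[C:9](=[O:6])[O:8][OH:4]`, is the peracid. Its C9 carries a methyl group, a double bond to O6 and a single bond to O8. O8 is joined to O4, and O4 bears H4.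

Which bonds change between these atoms? Two bonds form and two break. N7-O4 forms and O4-O8 breaks, which takes O4 from the peracid to the ring nitrogen. O4-H4 breaks and H4-O6 forms, which hands H4 from O4 to the doubly bonded oxygen of the same molecule. At the carbon between the two remaining oxygens, C9-O6 drops to a single bond and O8-C9 rises to a double bond.

What is new in the products? The new N7-O4 bond gives `[O-:4][n+:7]1cccc(C2CCC2)c1`, with a formal positive charge on N7 and a formal negative charge on O4, which bears nothing else. The other product, `C[C:9](=[O:8])[OH:6]`, is a carboxylic acid with O6 as its hydroxyl oxygen and O8 as its carbonyl oxygen.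

On geometries from B3LYP-D3(BJ)/def2-SVP throughout: electronic energies in the gas phase, with barriers from the separated molecules. From B3LYP/def2-SVP to B3LYP-D3(BJ)/def2-SVP this step's barrier goes from 14.4 kcal/mol to 11.5 kcal/mol: by -2.9 kcal/mol. The median move among 58 steps of its class computed alike is -2.9 kcal/mol; eight of ten moves range from -5.2 kcal/mol to -2.7 kcal/mol: this step lies inside that span. The barrier at B3LYP-D3(BJ)/def2-SVP of a next step computed alike is estimated by its barrier at B3LYP/def2-SVP with the class's median added, give or take 2.3 kcal/mol: of the steps counted, eight of ten or more bear that out. With no median added, this step's two barriers, 14.4 kcal/mol and 11.5 kcal/mol, are 2.9 kcal/mol apart; the median puts the sum at 11.5 kcal/mol, a distance of 0.0 kcal/mol: within the allowance. This step is itself among the 58 steps counted.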